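How high is the barrier for this gold-held alkyne to become a new ring? Take the drawing first, a gold complex of a cytosine nucleoside that carries a propynyl group.

`[Au+:1]<-1(<-[C:4]2N(CCN2c2c(C)cc(C)cc2C)c2c(cc(C)cc2C)C)<-[C:3](c2cn([C@@H]3O[C@@H](SC3)COC(NCCCC)=O)c(nc2[NH2:2])=O)#[C:5]1C>>[Au:1](<-[C:4]1N(CCN1c1c(C)cc(C)cc1C)c1c(C)cc(cc1C)C)[C:3]1c2c([NH2+:2][C:5]=1C)nc(=O)n([C@H]1CS[C@H](O1)COC(NCCCC)=O)c2`

Both energies and geometries stem from the neural network potential OrbMol v2. Arrows in the drawing mark ligand atoms that lend electrons to the metal, and neighbouring carbons with arrows are held side-on as one unit. In the starting complex Au1 bears a dimesityl imidazolidinylidene carbene. Au1 also holds the alkyne C3-C5 side-on, with C3 bonded to the cytosine ring and C5 bonded to a methyl group. N2 is the amino nitrogen on the ring carbon next to the one that bears C3. The cytosine ring nitrogen carries a five-membered ring of oxygen and sulfur, and its side chain ends in a butyl carbamate. What happens here is the attack of an ortho heteroatom on an aryl alkyne bound to gold. By the drawing, C5-N2 forms while Au1-C5 breaks. At the end, C3 carries gold, C5 carries the methyl group, and N2 holds two hydrogens inside a new five-membered ring fused to cytosine. This is one step of the cycle, from a complex taken as formed. The complex holds one positive charge overall, with no counterion.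

The forecaster was given the structures, the type of step, the method and a remark on the start, but no number. The forecaster reasoned that the saturated carbene, a strong donor, left gold only a middling acid, with the side-on alkyne activated but not strongly, and it judged the mesityl bulk too far away to hinder the ring formation. It took N2 for a weak nucleophile, whose lone pair was delocalised into the electron-poor cytosine ring and had to be pulled out of that conjugation, with the amino group twisting and N2 pyramidalising. It judged that the new five-membered ring had to form from inside the alkyne, with a short tether and a poor angle of approach to C5, which added strain. It reasoned that the methyl group on C5 could stabilise positive charge, but that the ring on C3 favoured charge at C3, and that gold had to slip towards C3 against that bias. It saw the product as an unrelieved ammonium-like centre, with two hydrogens on N2, its conjugation lost, and no base in the gas phase to take a proton. The new carbon-nitrogen bond and the gold-vinyl sigma bond offset part of this, yet it still judged the step uphill, and an uphill step implied a fairly late saddle point, with C5 and N2 well drawn together as gold slid onto C3.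

Now the calculation. OrbMol v2 aims to copy ωB97M-V/def2-TZVPD; a small network taught at that level on similar steps corrected the electronic energies. The electronic energies hold no zero-point energy. Gas-phase electronic energy is meant, counted from the first minimum. The step passes through a saddle point 21.6 kcal/mol above the start. A single starting conformer underlies the barrier. On the barrier the forecaster named 23.0 kcal/mol, which is 1.4 kcal/mol too high. Counted from the start, the final form is 5.0 kcal/mol higher, which leaves a return barrier of 16.6 kcal/mol. On the end minus the start the forecaster said 12.0 kcal/mol, which is 7.0 kcal/mol too high.

Turn next to the geometry. C5-N2 goes from 2.20 Å at the saddle to 1.53 Å after the step. The forecast of 1.85 Å for C5-N2 at the saddle point proved 0.35 Å too short. Au1-C5 comes to 2.81 Å at the saddle point, against 2.23 Å before the step and 3.08 Å after the step. On Au1-C5 in the transition structure the forecaster offered 2.85 Å, which is 0.04 Å too long. The remaining atoms finish the picture. Au1-C3 moves from 2.26 Å before the step to 2.07 Å in the transition state and to 2.04 Å after the step. C3-C5 goes from 1.23 Å through 1.27 Å in the transition state to 1.34 Å. The angle Au1-C3-C5 reads 113° at the transition state, against 73° before the step and 130° after the step. Au1-C4 comes to 2.04 Å in the transition state, against 2.05 Å before the step and 2.05 Å after the step. The angle C4-Au1-C3 runs from 178° in the transition state to 179° after the step.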